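The forecaster thought at once of a cycloaddition in which a four-carbon unit and a two-carbon unit close a ring in one step. What do the drawn structures themselves say? The reaction is `Cl/[CH:5]=[CH:1]\[CH:9]=[CH2:8].COC(=O)[C:7](Cl)=[CH2:4]>>COC(=O)[C@@:7]1(Cl)[CH2:8][CH:9]=[CH:1][C@H:5](Cl)[CH2:4]1`. Partner A is `[CH2:8]=[CH:9]/[CH:1]=[CH:5]\Cl`, which bears C1, C5, C8 and C9, and partner B is `[CH2:4]=[C:7](Cl)C(=O)OC`, which bears C4 and C7. The new bonds are C8-C7 and C5-C4. C5 bears a chlorine atom. C7 bears a chlorine atom and the ester group, while C4 and C8 are plain methylene ends. The product is a six-membered ring.

How high would the barrier be? The forecaster reasoned that the ester group would draw electron density out of the two-carbon unit and that the chlorine on C7 would add to this. It reasoned further that the chlorine on C5 would cost energy when the four-carbon unit takes up its reactive shape. It judged the pairing of termini to be the electronically poorer one, so it expected a barrier above that of a plain diene with a simple acrylate.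

How long would the two new bonds be at the saddle point? The forecaster expected C8-C7 to be the longer of the two, since it reasoned that the doubly substituted C7 would bond with more difficulty. It expected C5-C4 to be the shorter one, though it thought that the chlorine on C5 would keep it from getting very short.

Where along the way would the saddle point lie? The forecaster pictured both new bonds as still long and the double bonds as only partly rearranged, so it guessed a central transition state.

Now to what has to be known, one item at a time. The geometry comes before any energy. In the optimised saddle point the reacting atoms form a ring of six atoms, endo, with the four-carbon unit s-cis, and the path has a single stage. What is the separation at the substituted end? The calculation finds a C8-C7 distance of 2.50 Å at the transition state. On this bond, the forecast of 2.36 Å for C8-C7 was 0.14 Å too short, which counts as a hit. And at the end where the chlorine sits on C5? There the structure has a C5-C4 distance of 2.07 Å at the transition state. The forecast of 2.18 Å for C5-C4 was 0.11 Å too long, which counts as a hit. For scale, the finished ring shows a C8-C7 distance of 1.53 Å at the product end of the path and a C5-C4 distance of 1.53 Å.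

A distance alone does not tell how much of a bond exists, and a measure of bonding is needed. Here bond orders are Wiberg bond orders in the IAO basis and charges are IAO charges, at B3LYP-D3(BJ)/def2-SVP. By that measure the bond order of C5-C4 at the transition state, 0.47, is larger than that of C8-C7, 0.24. The bonds that are drawn double in the reactants can be asked the same thing: the saddle point has a C8-C9 bond order of 1.55 at the transition state, a C1-C5 bond order of 1.40 and a C7-C4 bond order of 1.43. The middle bond of partner A shows a C9-C1 bond order of 1.38. How evenly do these changes run? The computed answer is a synchronicity of 0.69 at the transition state.

Does charge pass between the two molecules? In the calculation partner A has given up 0.10 e of charge at the transition state. Which orbital pair lies closer can be asked as well, and the gap from the HOMO of partner B to the LUMO of partner A at B3LYP-D3(BJ)/def2-SVP, 6.0 eV, is larger than the gap from the HOMO of partner A to the LUMO of partner B at B3LYP-D3(BJ)/def2-SVP, 4.8 eV.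

Next the energy, and a convention has to be fixed before any value is quoted: barriers are counted from the separated molecules; unless something else is named they are given in electronic energy, in the gas phase, at ωB97M-V/def2-TZVP//B3LYP-D3(BJ)/def2-SVP. What does it cost to bend each molecule into shape, and what comes back from their contact? At the level of the geometry, the 23.5 kcal/mol of electronic energy to distort partner A, the 10.8 kcal/mol of electronic energy to distort partner B and the electronic interaction energy of -18.6 kcal/mol between them add up to the barrier of 15.7 kcal/mol in electronic energy above the separated molecules at B3LYP-D3(BJ)/def2-SVP in the gas phase. Between the two molecules, the electronic distortion energy of partner B at B3LYP-D3(BJ)/def2-SVP in the gas phase, 10.8 kcal/mol, is smaller than that of partner A, 23.5 kcal/mol. The end of the path is also worth knowing, and it comes with a reaction energy in electronic energy between the separate, relaxed molecules of the two sides at ωB97M-V/def2-TZVP//B3LYP-D3(BJ)/def2-SVP in the gas phase that comes to -49.4 kcal/mol. The climb itself is a barrier in electronic energy above the separated molecules at ωB97M-V/def2-TZVP//B3LYP-D3(BJ)/def2-SVP in the gas phase that comes to 23.7 kcal/mol. As to that height, the blind forecast of 21.0 kcal/mol for the barrier in electronic energy above the separated molecules at ωB97M-V/def2-TZVP//B3LYP-D3(BJ)/def2-SVP in the gas phase was 2.7 kcal/mol too low.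

One question remains: how far along is the saddle point? Bond by bond, C8-C7 stands at 24% of its change in bond order at the transition state and C5-C4 stands at 47% of its change in bond order. On average the two forming bonds stand at 35% of their change in bond order. Concerning the position, the blind forecast that the transition state would be central does not hold: this is an early transition state.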